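`C[N+:5](=[CH2:8])[N-:2]C(=O)C(F)(F)F.N#CC[C:9]#[CH:7]>>C[N:5]1[CH2:8][CH:7]=[C:9](CC#N)[N:2]1C(=O)C(F)(F)F`

`C[N+:5](=[CH2:8])[N-:2]C(=O)C(F)(F)F.Fc1cc(F)cc([C:9]#[CH:7])c1>>C[N:5]1[CH2:8][CH:7]=[C:9](c2cc(F)cc(F)c2)[N:2]1C(=O)C(F)(F)F`

The two reactions shown share their class: either one, taken from left to right as drawn, is a 1,3-dipolar cycloaddition of an azomethine imine to an alkyne.

The two structures differ at one place, the group on C9: the cyanomethyl member carries a cyanomethyl group there, the 3,5-difluorophenyl member a 3,5-difluorophenyl group. The left-hand side of each reaction holds two molecules. One is the azomethine imine, the same in both members: N5 bears a methyl group and a formal positive charge and is joined by a double bond to the methylene carbon C8, and its neighbour N2 bears a formal negative charge and the trifluoroacetyl group. The other is a terminal alkyne, with C7 as its unsubstituted end and C9 as its substituted end. The right-hand side of each reaction is one neutral molecule with a five-membered ring. Its ring runs through N5, C8, C7, C9 and N2. Two bonds are new, C8-C7 and N2-C9. C8-N5 drops to a single bond, and C7-C9, a triple bond on the left-hand side, is a double bond on the right-hand side. The formal charges on N5 and N2 are gone. The changed group stands directly on C9 on both sides, an atom whose bonds change. In the cyanomethyl member, C9 holds a methylene carbon, and that carbon bears the cyano group. In the 3,5-difluorophenyl member, C9 holds a carbon of the benzene ring, and the two fluorine atoms stand on the ring carbons meta to it.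

In the solvent model no structure is relaxed again: reactants and products stand as optimised in the gas phase; the level B3LYP-D3(BJ)/def2-SVP and electronic energy are common to the four reaction energies; a reaction energy is, for both members, the difference between the separate, relaxed molecules of the two sides, left-hand side subtracted from right-hand side; two reaction energies within 1.0 kcal/mol of each other are too close to call; otherwise the more negative one is named as the lower.

The reaction energies in the gas phase are -63.9 kcal/mol (the cyanomethyl member) and -59.9 kcal/mol (the 3,5-difluorophenyl member): the cyanomethyl member is lower in reaction energy by 4.0 kcal/mol.

The cyanomethyl member's reaction energy in a conductor-like polarizable continuum model of acetonitrile amounts to -57.3 kcal/mol, the 3,5-difluorophenyl member's to -54.6 kcal/mol: the cyanomethyl member is lower in reaction energy by 2.7 kcal/mol.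

Run the 3,5-difluorophenyl member's reaction forwards and the cyanomethyl member's backwards, on paper: the energy of that exchange is the 3,5-difluorophenyl member's reaction energy less the cyanomethyl member's.

The cyanomethyl member's reaction energy shifts by +6.6 kcal/mol between the gas phase and the conductor-like model of acetonitrile; the 3,5-difluorophenyl member's shifts by +5.3 kcal/mol; the difference between the two changes by 1.3 kcal/mol, from +4.0 kcal/mol to +2.7 kcal/mol.

In this class, where 263 pairs of 257 reactions are counted, one reaction energy shifts by 5.7 kcal/mol and a pair's difference by 0.6 kcal/mol (median sizes); in eight pairs out of ten the difference changes by 1.3 kcal/mol at most; for the 197 pairs that can be ranked in the gas phase, the ranking in the conductor-like model of acetonitrile is the same in 179, reversed in none and too close to call in 18; this pair is one of the pairs counted for the class.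

If a pair is a new one of this class, the difference in the conductor-like model of acetonitrile can be put equal to the one in the gas phase, a rule that is off by 1.3 kcal/mol or less eight times out of ten; of the 197 ranked pairs the ranking survives in 179; for a single reaction energy the median shift is 5.7 kcal/mol: at least twice a difference's 0.6 kcal/mol; the counts compare one setting with the other and give no verdict on the continuum model.

In this pair the difference changes by 1.3 kcal/mol, within the rule's 1.3 kcal/mol; in the gas phase as in the conductor-like model of acetonitrile, the lower reaction energy belongs to the cyanomethyl member.

How often such an estimate holds was counted on some computed cases of the class; for further cases it may hold less often.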